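`C[Se@@:3]([CH2:5][C:7](c1ccccc1)=[CH2:6])=[O:2]>>C[Se:3][O:2][CH2:6][C:7](c1ccccc1)=[CH2:5]`

`CC(C)(C)O[C:7](=[CH2:6])[CH2:5][Se@@:3](C)=[O:2]>>CC(C)(C)O[C:7]([CH2:6][O:2][Se:3]C)=[CH2:5]`

The pair shown is made of two reactions of a single class: each time, from left to right as drawn, a [2,3]-sigmatropic rearrangement of an allylic sulfoxide or selenoxide (the Mislow-Evans type).

One group separates the two structures: the phenyl member has a phenyl ring on C7 where the tert-butoxy member has a tert-butoxy group. On the left-hand side of each reaction stands an allylic selenoxide. Its Se3 carries a methyl group, a double bond to O2 and a single bond to C5; C5 is joined to C7, and C7 is doubly bonded to the terminal methylene carbon C6. On the right-hand side stands an isomer of that molecule, in which the methyl-bearing Se3 is singly bonded to O2, O2 to C6 and C6 to C7, with C5 now the terminal methylene carbon. In both members, the right-hand side has the new bond C6-O2, and C5-Se3 is gone. C7-C5 rises to a double bond, while C6-C7 and Se3-O2 each drop to a single bond. The changed group is attached to C7 on both sides, through a ring carbon in the phenyl member and through its oxygen in the tert-butoxy member. C7 stands next to C5 and C6, the two carbons that lose and gain a bond; Se3 and O2 lie further off.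

Structures are not part of the comparison: reactants and products are the gas-phase ones in both media; either member's reaction energy is a difference between the reactant and the product, each at its lowest located minimum: right-hand side less left-hand side; the reaction energies compared are electronic ones, from the single level B3LYP-D3(BJ)/def2-SVP; which member has the lower, that is the more negative, reaction energy is said only for differences above 1.0 kcal/mol.

For the reaction energy in the gas phase the calculation returns -18.8 kcal/mol for the phenyl member and -16.8 kcal/mol for the tert-butoxy member: a difference of 2.0 kcal/mol, and the phenyl member lies lower.

In a conductor-like polarizable continuum model of acetonitrile, -14.2 kcal/mol is computed as the reaction energy of the phenyl member, -12.1 kcal/mol as that of the tert-butoxy member: a difference of 2.1 kcal/mol, and the phenyl member lies lower.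

Run the tert-butoxy member's reaction forwards and the phenyl member's backwards, on paper: the energy of that exchange is the tert-butoxy member's reaction energy less the phenyl member's.

The step from the gas phase to the conductor-like model of acetonitrile changes the reaction energy of the phenyl member by +4.6 kcal/mol and that of the tert-butoxy member by +4.7 kcal/mol; with its sign, the difference is +2.0 kcal/mol before and +2.1 kcal/mol after the change, 0.1 kcal/mol apart.

For this class the count runs over 66 pairs, which draw on 59 reactions: the median sizes are 4.7 kcal/mol for the shift of a reaction energy and 0.5 kcal/mol for the change of a difference; in eight pairs out of ten the change stays at 1.0 kcal/mol or less; 39 pairs can be ranked in the gas phase, and in the conductor-like model of acetonitrile the ranking is unchanged in 26, reversed in none and lost, as too close, in 13; the pairs counted for the class include this pair.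

If a pair is a new one of this class, take the difference in the conductor-like model of acetonitrile to be its value in the gas phase: within 1.0 kcal/mol of that value eight times out of ten; in 26 of the 39 ranked pairs the lower member stays the same; for a single reaction energy the median shift is 4.7 kcal/mol: at least twice a difference's 0.5 kcal/mol; what is measured is the change of medium, not the error of the continuum model.

Held against that rule, this pair's difference changes by 0.1 kcal/mol, within the rule's 1.0 kcal/mol; in the gas phase as in the conductor-like model of acetonitrile, the lower reaction energy belongs to the phenyl member.

How often such an estimate holds was counted on some computed cases of the class; for further cases it may hold less often.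

The gas-phase reaction energies are better taken from ωB97M-V/def2-TZVP, which on the same geometries gives -13.9 kcal/mol for the phenyl member and -12.8 kcal/mol for the tert-butoxy member.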